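`CC/[N:2]=[C:9](\C)[N:7](C1CC1)[C:6](C)=O>>CC[N:2](/[C:9](C)=[N:7]/C1CC1)[C:6](C)=O`

`CC/[N:2]=[C:9](\C)[N:7](c1ccoc1)[C:6](C)=O>>CC[N:2](/[C:9](C)=[N:7]/c1ccoc1)[C:6](C)=O`

One class holds both reactions shown: taken from left to right as drawn, either one is a 1,3-shift of an acyl group between the two nitrogens of an amidine.

The cyclopropyl member and the 3-furyl member share one frame: an amidine carbon C9 that carries a methyl group and stands between two nitrogens, N2 with its ethyl group and N7, and an acetyl group with the carbonyl carbon C6. On the left-hand side of each reaction, C6 is bonded to N7, which has three substituents, and N2 is the imine nitrogen, double-bonded to C9. On the right-hand side, C6 is bonded to N2, which has three substituents, and N7 is the imine nitrogen, double-bonded to C9. The new bond is C6-N2, and C6-N7 is lost. C9-N2 drops to a single bond, and N7-C9 rises to a double bond. The one group that differs is the substituent on N7: a cyclopropyl ring in the cyclopropyl member, a 3-furyl ring in the 3-furyl member. A ring carbon of this group is bonded to N7 on both sides, so the group sits on an atom whose bonds change. C9 on both sides and C6 on the left-hand side lie one bond beyond N7.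

One definition serves both members: right-hand side less left-hand side, taken between the reactant and the product, each at its lowest located minimum; only the level changes; the reaction energies stay electronic and in the gas phase; lower means further towards the negative; at 1.0 kcal/mol or less apart, two reaction energies are too close to call; structures are not part of the comparison: reactants and products are those optimised at B3LYP-D3(BJ)/def2-SVP for both levels. At B3LYP-D3(BJ)/def2-SVP the cyclopropyl member shows a reaction energy of -3.9 kcal/mol, the 3-furyl member one of -5.7 kcal/mol; the difference comes to 1.8 kcal/mol, and the lower value belongs to the 3-furyl member. The cyclopropyl member has a reaction energy of -3.1 kcal/mol at B3LYP-D3(BJ)/def2-TZVP, the 3-furyl member one of -5.1 kcal/mol; the difference comes to 2.0 kcal/mol, and the lower value belongs to the 3-furyl member. Run the 3-furyl member's reaction forwards and the cyclopropyl member's backwards, on paper: the energy of that exchange is the 3-furyl member's reaction energy less the cyclopropyl member's. As the level changes, the cyclopropyl member's reaction energy shifts by +0.8 kcal/mol, the 3-furyl member's by +0.6 kcal/mol; the difference was -1.8 kcal/mol and becomes -2.0 kcal/mol: a change of 0.2 kcal/mol. In this class, where 71 pairs of 64 reactions are counted, the median shift of a reaction energy is 0.4 kcal/mol in size, the median change of a difference 0.6 kcal/mol; eight in ten differences change by 1.0 kcal/mol or less; for the 42 pairs that can be ranked at B3LYP-D3(BJ)/def2-SVP, the ranking at B3LYP-D3(BJ)/def2-TZVP is the same in 35, reversed in none and too close to call in 7; that count includes this pair. Given a further pair from this class, the difference at B3LYP-D3(BJ)/def2-SVP is kept as the estimate at B3LYP-D3(BJ)/def2-TZVP, with 1.0 kcal/mol either way covering eight cases out of ten; in 35 of the 42 ranked pairs the lower member stays the same; here the difference is no steadier than a single reaction energy, whose median shift is 0.4 kcal/mol against 0.6 kcal/mol; what is measured is the change of level, not the error of either level. In this pair the difference changes by 0.2 kcal/mol, within the rule's 1.0 kcal/mol; at B3LYP-D3(BJ)/def2-SVP as at B3LYP-D3(BJ)/def2-TZVP, the lower reaction energy belongs to the 3-furyl member.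

How often such an estimate holds was counted on some computed cases of the class; for further cases it may hold less often.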